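How high does the energy climb when a pair of rings turns about the bond that links them? We put compound P on the board, `c1[c:7]([NH:3]S(=O)(=O)C(F)(F)F)[c:4](-[c:5]2[c:6](Cl)c3c(ccc(Cn4c(C(N)=O)c(nc4CC)C4CC4)c3)[o:2]2)[cH:1]cc1`, and beside it compound Q, `c1ccn2[c:10]([c:9](-[c:14]3[cH:15]cc(Cl)c[c:12]3Cl)[n:8]c2c1)[NH:11]C1CCCCC1`. In each the step is a biaryl-type turn through the plane. We find the axis first: C4-C5 in compound P and C9-C14 in compound Q each join a benzene ring to a five-membered ring that is fused to a six-membered ring. A neural network potential named OrbMol v2 yielded energies and coordinates. We look inside the five-membered rings: in compound P that ring holds O2 and is a furan, and in compound Q it holds N8 and a second nitrogen at the ring fusion. The molecules differ in more than the groups next to the axis. Far from the axis, compound P carries an imidazole with ethyl, cyclopropyl and amide groups, joined through a methylene to its fused benzene ring, while compound Q has a second chlorine on the ring carbon para to C14.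

We start with compound P. Of the four atoms beside the axis of compound P, C7 bears a nitrogen substituent, C1 bears a hydrogen, C6 bears a chlorine and O2 is bare. That nitrogen carries H3 and a trifluoromethylsulfonyl group. Going through the plane brings C7 of compound P past O2 and C1 past C6. The potential imitates ωB97M-V with def2-TZVPD. The angle between the two ring planes of compound P is about 45° at the outset, 5° at the top and about 45° at the finish. Where C7 of compound P passes O2, the nearest approach is H3···O2 at 2.00 Å. Counting starts at the first minimum, with gas-phase electronic energy. We now write down a 3.9 kcal/mol barrier for compound P. One starting conformer of each molecule was followed. Counted from the start, the final form of compound P is 2.2 kcal/mol higher. A single transition state was computed in each molecule, and others may exist.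

We turn to compound Q and walk around its axis the same way. Of the four atoms beside the axis of compound Q, C12 bears a chlorine, C15 bears a hydrogen, C10 bears a nitrogen substituent and N8 is bare. That nitrogen carries H11 and a cyclohexyl ring. Going through the plane brings C10 of compound Q past C15 and N8 past C12. The twist about C9-C14 of compound Q moves from about 50° through 1° at the top to about 65°. Where C10 of compound Q passes C15, the nearest approach is H11···H15 at 1.94 Å. On the board this path has a saddle point 10.6 kcal/mol above the start for compound Q. The second minimum of compound Q sits 1.8 kcal/mol above the first. We set the two climbs side by side and subtract. The barrier of compound Q is 6.7 kcal/mol higher than that of compound P.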